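A: Start with the drawing: `N#C[C:5]1=[C:3](C2CCCC2)[C@@H:4]2O[C@H:1]1[CH:2]=[CH:7]2>>N#C[C:5]#[C:3]C1CCCC1.o1[cH:4][cH:7][cH:2][cH:1]1`. C5 carries the cyano group and C3 carries the cyclopentyl group, and a double bond joins these two carbons. C1 and C4 are the bridgeheads, each bonded to the ring oxygen, and C2 and C7 form the second double bond of the bicycle.

B: What has to change?

A: C4-C3 and C1-C5 break. The oxygen stays with C1, C2, C7 and C4 in a five-membered ring, and C5-C3 rises to a triple bond between the cyano group and the cyclopentyl group.

B: So how do you name the step?

A: The step drawn here, read from left to right, is a retro-Diels-Alder loss of an alkyne from a 7-oxanorbornadiene to a furan.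

B: What would someone reason from the structures alone?

A: The forecaster reasoned that release from the cramped bicyclic reactant would help the cleavage. It expected the furan and the conjugated alkyne to be well stabilised. The cyano group should help further by weakening the bonds that break. The forecaster thought the saddle point would be cheaper to reach than in retro-cycloadditions that release an ordinary alkene.

B: And the balance of the whole step?

A: The forecaster argued that trading two sigma bonds for pi bonds would roughly offset those gains. It expected the products to end slightly above the reactant.

B: Then let us have the climb.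

A: The level is ωB97M-V/def2-TZVP//B3LYP-D3(BJ)/def2-SVP in the gas phase and the energies are given in electronic energy, unless something else is named; a barrier is counted from the minimum at the reactant end of the path. The calculation arrives at a barrier of 39.1 kcal/mol in electronic energy above the minimum at the reactant end of the path at ωB97M-V/def2-TZVP//B3LYP-D3(BJ)/def2-SVP in the gas phase. The blind forecast of 28.0 kcal/mol for the barrier in electronic energy above the minimum at the reactant end of the path at ωB97M-V/def2-TZVP//B3LYP-D3(BJ)/def2-SVP in the gas phase was 11.1 kcal/mol too low.

B: What do other levels give on the same structures?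

A: With the saddle point and the minima on both sides kept as optimised at B3LYP-D3(BJ)/def2-SVP, the barrier in electronic energy above the minimum at the reactant end of the path in the gas phase comes to 31.6 kcal/mol at B3LYP-D3(BJ)/def2-SVP, 31.8 kcal/mol at B3LYP/6-31G(d), 30.2 kcal/mol at B3LYP-D3(BJ)/def2-TZVP, 36.2 kcal/mol at PBE0-D3(BJ)/def2-TZVP and 39.1 kcal/mol at ωB97M-V/def2-TZVP.

B: Take the shifts one at a time.

A: Set against B3LYP-D3(BJ)/def2-SVP, B3LYP/6-31G(d)//B3LYP-D3(BJ)/def2-SVP moves the barrier, counted from the minimum at the reactant end of the path, by 0.2 kcal/mol, which counts as about the same, both in electronic energy in the gas phase.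

B: The next one?

A: Set against B3LYP-D3(BJ)/def2-SVP, B3LYP-D3(BJ)/def2-TZVP//B3LYP-D3(BJ)/def2-SVP lowers the barrier, counted from the minimum at the reactant end of the path, by 1.4 kcal/mol, both in electronic energy in the gas phase.

B: And the other functional?

A: Set against B3LYP-D3(BJ)/def2-SVP, PBE0-D3(BJ)/def2-TZVP//B3LYP-D3(BJ)/def2-SVP raises the barrier, counted from the minimum at the reactant end of the path, by 4.6 kcal/mol, both in electronic energy in the gas phase.

B: Where does the step lead?

A: The geometry's own level finds a 5.9 kcal/mol reaction energy in electronic energy between the minima at the two ends of the path at B3LYP-D3(BJ)/def2-SVP in the gas phase. The home level finds an 11.8 kcal/mol reaction energy in electronic energy between the minima at the two ends of the path at ωB97M-V/def2-TZVP//B3LYP-D3(BJ)/def2-SVP in the gas phase. The blind forecast of 2.0 kcal/mol for the reaction energy in electronic energy between the minima at the two ends of the path at ωB97M-V/def2-TZVP//B3LYP-D3(BJ)/def2-SVP in the gas phase was 9.8 kcal/mol too low.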